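A: Bonds to make and break in `O=[C:3]=[CH:5]/[CH:8]=[CH:2]\[CH:4]=[CH:1]/Oc1ccccc1>>O=[C:3]1[CH:5]=[CH:8][CH:2]=[CH:4][C@@H:1]1Oc1ccccc1`: C3-C1 forms, and none breaks. As drawn, from left to right, this step is a six-electron ring closure of a dienylketene to a cyclohexa-2,4-dienone.

B: Walk me along the chain on the left, atom by atom.

A: C3 is the ketene carbon, double-bonded to the oxygen and to C5. From C5 the chain runs through C8, C2 and C4 to C1, and C1 bears the phenoxy group. C3 and C1 are the two ends of this carbon chain.

B: Name the double bonds as drawn.

A: C3-C5, C8-C2 and C4-C1 are drawn double, with C5-C8 and C2-C4 drawn single between them.

B: Now the right-hand side of the arrow.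

A: The ring drawn there has six carbon atoms. C3 stays double-bonded to the oxygen and is now a ring carbonyl carbon. C1 carries its hydrogen and the phenoxy group on both sides, and C5, C8, C2 and C4 each carry one hydrogen on both sides. The phenyl ring and its oxygen link to C1 appear unchanged in the drawing.

B: Then read the change in the chain off the two drawings.

A: C3-C5, C8-C2 and C4-C1 each drop to a single bond. C5-C8 and C2-C4 each rise to a double bond.

B: That much the drawing gives. Which conventions do we count in from here?

A: Unless something else is named, an energy here is an electronic energy at B3LYP-D3(BJ)/def2-SVP in the gas phase, and a barrier is counted from the minimum at the reactant end of the path. For the bonds, by bond order is meant the Wiberg bond order in the IAO basis.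

B: Look at C3-C1 on the climb.

A: At 25% of the stretch of the path in which the bonds change the electronic energy at B3LYP-D3(BJ)/def2-SVP in the gas phase is 14.1 kcal/mol above the minimum at the reactant end of the path, with C3-C1 at 2.32 Å (bond order 0.16).

B: Where does the transition state lie?

A: The transition state lies at 46% of the stretch of the path in which the bonds change.

B: How high is it?

A: The calculation has a barrier in electronic energy above the minimum at the reactant end of the path at B3LYP-D3(BJ)/def2-SVP in the gas phase that comes to 18.0 kcal/mol. Beside it stands a barrier in electronic energy above the minimum at the reactant end of the path at ωB97M-V/def2-TZVP//B3LYP-D3(BJ)/def2-SVP in the gas phase that comes to 21.9 kcal/mol.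

B: How far has the bond change come at the transition state?

A: Judged by how far the bond change has come at the transition state, 38% (under 40% early, over 60% late), the transition state is early; the per cent of the stretch says where it lies on the way, which is another measure.

B: At which place on the stretch is C3-C1 half changed?

A: C3-C1 is half changed at 54% of the stretch of the path in which the bonds change. Along the path the bonds change in one stage.

B: Take C3-C1 once more, on the other side of the saddle.

A: At 78% of the stretch of the path in which the bonds change the electronic energy at B3LYP-D3(BJ)/def2-SVP in the gas phase is 5.0 kcal/mol above the minimum at the reactant end of the path, with C3-C1 at 1.82 Å (bond order 0.75). At 78% of that stretch the path is not yet at its end: the energy there lies 24.0 kcal/mol above the minimum at the product end of the path. The step has a -19.0 kcal/mol reaction energy in electronic energy between the minima at the two ends of the path at B3LYP-D3(BJ)/def2-SVP in the gas phase.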